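The drawing `COC(=O)[N-:8]/[N+:3](C)=[N:4]/C.Br[C:1]#[CH:6]>>COC(=O)[N:8]1[N:3](C)[N:4](C)[CH:6]=[C:1]1Br` shows a three-nitrogen chain whose ends are N8, which bears the ester group and a formal negative charge, and N4, which bears a methyl group. The central N3 bears another methyl group and a formal positive charge. In `[CH:6]#[C:1]Br`, C1 bears the bromine and C6 bears the hydrogen. Two bonds form, N4-C6 and N8-C1. N4-N3 drops to a single bond, and C6-C1 drops to a double bond. The product `COC(=O)N1C(Br)=CN(C)N1C` holds a five-membered ring of three nitrogens and two carbons. The step drawn here, read from left to right, is a 1,3-dipolar cycloaddition of an azimine to an alkyne.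

The forecaster reasoned that the ester group on N8 should make that terminus less nucleophilic and should raise the barrier. It reasoned that the two methyl groups should keep the highest occupied orbital of the dipole fairly high. The forecaster judged that the electron-rich nitrogen chain should lower the barrier. The forecaster expected two strong nitrogen-carbon sigma bonds to replace an alkyne pi bond and weak pi character between the nitrogens. It argued that lone-pair repulsion among three saturated nitrogens should trim the exothermicity. The lost conjugation of the ester group with the charged nitrogen should trim it as well.

The level is ωB97M-V/def2-TZVP//B3LYP-D3(BJ)/def2-SVP in the gas phase and the energies are given in electronic energy, unless something else is named; a barrier is counted from the separated molecules. The calculation finds an 11.7 kcal/mol barrier in electronic energy above the separated molecules at ωB97M-V/def2-TZVP//B3LYP-D3(BJ)/def2-SVP in the gas phase. For the height of the barrier, the blind forecast of 14.0 kcal/mol for the barrier in electronic energy above the separated molecules at ωB97M-V/def2-TZVP//B3LYP-D3(BJ)/def2-SVP in the gas phase came out 2.3 kcal/mol too high. The two partners also form a complex, and from that minimum the same saddle point carries a 16.6 kcal/mol barrier in electronic energy above the complex of the two partners at ωB97M-V/def2-TZVP//B3LYP-D3(BJ)/def2-SVP in the gas phase. Counted from the complex of the two partners the barrier in electronic energy at B3LYP-D3(BJ)/def2-SVP in the gas phase is 6.5 kcal/mol higher than counted from the separated molecules. Keep basis-set superposition in mind: with a double-zeta basis, partners that sit close use each other's basis functions, so the complex and the saddle point both come out a few kcal/mol too low relative to the separated molecules. The next question is how the choice of method moves the number. With the saddle point and the minima held fixed, on the geometries optimised at B3LYP-D3(BJ)/def2-SVP, the saddle point's and those of the minima on both sides, the barrier in electronic energy above the separated molecules in the gas phase comes to 6.4 kcal/mol at B3LYP-D3(BJ)/def2-SVP, 10.7 kcal/mol at B3LYP-D3(BJ)/def2-TZVP, 5.7 kcal/mol at PBE0-D3(BJ)/def2-SVP, 14.5 kcal/mol at ωB97X-D/def2-TZVP and 11.7 kcal/mol at ωB97M-V/def2-TZVP. Three of these levels can be set against the level of the geometries. For the basis set within one functional, in electronic energy in the gas phase, the change from B3LYP-D3(BJ)/def2-SVP to B3LYP-D3(BJ)/def2-TZVP//B3LYP-D3(BJ)/def2-SVP raises the barrier, counted from the separated molecules, by 4.3 kcal/mol. For a change of functional on the same basis set, in electronic energy in the gas phase, the change from B3LYP-D3(BJ)/def2-SVP to PBE0-D3(BJ)/def2-SVP//B3LYP-D3(BJ)/def2-SVP moves the barrier, counted from the separated molecules, by 0.7 kcal/mol, which counts as about the same. Functional and basis set both change in the remaining case: in electronic energy in the gas phase, the change from B3LYP-D3(BJ)/def2-SVP to ωB97X-D/def2-TZVP//B3LYP-D3(BJ)/def2-SVP raises the barrier, counted from the separated molecules, by 8.1 kcal/mol.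

The step ends at the product ring. The blind forecast of -48.0 kcal/mol for the reaction energy in electronic energy between the separate, relaxed molecules of the two sides at ωB97M-V/def2-TZVP//B3LYP-D3(BJ)/def2-SVP in the gas phase came out 15.8 kcal/mol too high. The two sides have a reaction energy in electronic energy between the separate, relaxed molecules of the two sides at ωB97M-V/def2-TZVP//B3LYP-D3(BJ)/def2-SVP in the gas phase that comes to -63.8 kcal/mol. The path has a reaction energy in electronic energy between the minima at the two ends of the path at ωB97M-V/def2-TZVP//B3LYP-D3(BJ)/def2-SVP in the gas phase that comes to -52.3 kcal/mol. The calculation also returns a reaction energy in electronic energy between the minima at the two ends of the path at B3LYP-D3(BJ)/def2-SVP in the gas phase that comes to -52.3 kcal/mol.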